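The groups on the reacting atoms can be read directly from `CO[CH2:7][CH2:3][Se@@:6](C)=[O:2]>>CO[CH:7]=[CH2:3].C[Se:6][OH:2]`. As drawn, from left to right, this step is a selenoxide syn elimination. The reactant is a selenoxide with a stereocentre at Se6, which carries O2, a methyl group and the methylene carbon C3. C3 is joined to C7, and C7 carries a methoxy group and the hydrogen H7. H7 passes from C7 to O2: the H7-C7 bond breaks and the H7-O2 bond forms. The C3-Se6 bond also breaks, which parts the selenium fragment from the carbon chain. The C7-C3 bond rises to a double bond, and the Se6-O2 bond drops to a single bond. One product is an enol ether, in which the methoxy group stands on C7 and C3 is a terminal methylene end. The other product has Se6 bonded to its methyl group and to O2, and O2 bears the former H7. The barriers told here are electronic energies, all at B3LYP-D3(BJ)/def2-SVP; no structure was relaxed in a solvent model: each such model acts on the gas-phase geometries as they are; a barrier is counted from the reactant at its lowest located minimum. This step's barrier stands at 20.6 kcal/mol in the gas phase and at 21.8 kcal/mol in a conductor-like polarizable continuum model of toluene; that makes a shift of +1.2 kcal/mol. Looking at all 134 counted steps of this class, the shift of the barrier has +1.1 kcal/mol as its median and +0.4 kcal/mol to +1.5 kcal/mol as the span of eight in ten; this step, itself counted, lies within that span. Should a further step of the class come up, add 1.1 kcal/mol to its barrier in the gas phase to estimate the one in the conductor-like model of toluene, in most cases within 0.7 kcal/mol, the span's greatest distance from the median; what the margin covers is the shift's spread among the counted steps, not a model's error; with 0.7 kcal/mol of margin on 1.1 kcal/mol, eight cases of ten share the sign of the shift, while its size runs from +0.4 kcal/mol to +1.5 kcal/mol. For the step at hand, 20.6 kcal/mol plus 1.1 kcal/mol gives 21.7 kcal/mol; computed in the conductor-like model of toluene, the barrier is 21.8 kcal/mol, a distance of 0.1 kcal/mol, inside the margin; without the 1.1 kcal/mol of the rule the gap is 1.2 kcal/mol.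

How often such an estimate holds was counted on some computed cases of the class; for further cases it may hold less often.

B3LYP-D3(BJ)/def2-SVP puts this step's gas-phase barrier too low: on the same geometries ωB97M-V/def2-TZVP gives 28.3 kcal/mol.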